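`[H]/[N:4]=[CH:1]/C.C=[C:5](C)[N:9](N)[NH2:2]`

Let's start with what is on the board. In one partner, C1 carries a methyl group and one hydrogen, and it is double-bonded to N4, which carries a single hydrogen. In the other partner, C5 carries a methyl group and a methylene end, and it is also bonded to N9. N9 bears two amino groups; the nitrogen of one of them is N2, and one of the hydrogens on N2 is H2. The reaction we want to follow is `[H]/[N:4]=[CH:1]/C.C=[C:5](C)[N:9](N)[NH2:2]>>C=[C:5](C)[CH:1](C)[NH2:4].[H]/[N:2]=[N:9]\N`.

Reading across the arrow, we see C1 bonded to C5, with the methylene end still on C5. H2 stands on N2 on the left and on N4 on the right. Two bonds form, C5-C1 and H2-N4, and two break, N9-C5 and N2-H2. N9-N2 rises to a double bond and C1-N4 drops to a single bond. At the transition state the reacting atoms form a ring of six atoms: C5, N9, N2, H2, N4 and C1.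

So what do we want to know? Where along the path does the transition state lie? How high is it? And do these bonds change together, or one after the other?

We need two conventions before we walk the path. What follows is electronic energy at B3LYP-D3(BJ)/def2-SVP in the gas phase wherever nothing else is named, with each barrier counted from the complex of the two partners. As for the bonds, the bond orders are of Wiberg's kind, in the IAO basis.

Our eye goes to C5, with its bonds to N9 and to C1, and to H2, with its bonds to N2 and N4. 49% into the stretch of the path in which the bonds change, the electronic energy at B3LYP-D3(BJ)/def2-SVP in the gas phase stands at 55.8 kcal/mol above the complex of the two partners; C5-C1 is 2.37 Å long (bond order 0.14), H2-N4 is 1.68 Å long (0.14), N9-C5 is 2.01 Å long (0.61), N2-H2 is 1.05 Å long (0.76).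

Now we look for the top of the climb. The transition state lies at 63% of the stretch of the path in which the bonds change. For the saddle point the calculation gives a 61.7 kcal/mol barrier in electronic energy above the complex of the two partners at B3LYP-D3(BJ)/def2-SVP in the gas phase. Beside it stands a 72.1 kcal/mol barrier in electronic energy above the complex of the two partners at ωB97M-V/def2-TZVP//B3LYP-D3(BJ)/def2-SVP in the gas phase.

Then comes the question of sequence, and we take it one pair of bonds at a time. The path runs in one stage. Along the path H2-N4 lags behind N9-C5, and along the path N2-H2 lags behind N9-C5. For the two bonds at H2, along the path N2-H2 and H2-N4 change together. For the two bonds that break, N9-C5 is half changed at 52% of the stretch of the path in which the bonds change, and N2-H2 is half changed at 70% of that stretch.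

We now go on along the path and look once more at the same four bonds, C5-C1, H2-N4, N9-C5 and N2-H2. 99% into the stretch of the path in which the bonds change, the electronic energy at B3LYP-D3(BJ)/def2-SVP in the gas phase stands at 10.7 kcal/mol above the complex of the two partners; C5-C1 is 1.67 Å long (bond order 0.91), H2-N4 is 1.02 Å long (0.83), N9-C5 is 2.52 Å long (0.03), N2-H2 is 1.79 Å long (0.09). The point at 99% of that stretch is not the path's end: its energy stands 18.6 kcal/mol above the minimum at the product end of the path. The calculation finds a reaction energy of -7.9 kcal/mol in electronic energy between the minima at the two ends of the path at B3LYP-D3(BJ)/def2-SVP in the gas phase.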